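Faced with `CCOc1ccc(/[C:6]([N:9]=[N+:1]=[N-:3])=[N:4]\C)cc1>>CCOc1ccc(-[c:6]2[n:9][n:1][n:3][n:4]2C)cc1`, the forecaster thought of the lone pair on N4 reaching across to the terminal azide nitrogen N3. The step drawn here, read from left to right, is an azide-tetrazole ring closure. As drawn, the open chain runs from N4 through C6 and N9 to N1 and N3. C6 and N4 share a double bond, C6 and N9 a single bond, and the azide group ends in N3, which bears the formal negative charge, while N1 bears the formal positive one. The para-ethoxyphenyl group stands on C6 and the methyl group on N4. Closing N4-N3 makes a five-membered ring of C6, N9, N1, N3 and N4. This is the one new bond, and no bond breaks.

The forecaster reasoned that the methyl group on N4, drawn trans to the azide, would leave the lone pair already directed at the chain. It reasoned that no preliminary isomerization about the carbon-nitrogen double bond should be needed, and that the reactant could cyclize directly. The forecaster judged that the substituent on C6 should act mostly as a spectator. The forecaster expected the terminal azide nitrogen to bend from linear toward the ring angle, and it reasoned that this bending would carry the cost of activation. The forecaster argued that the strong driving force toward the tetrazole should lower the barrier. It pictured the atoms pivoting within one plane, and it expected substantial reorganization of the azide bend at the saddle point. The forecaster concluded with a figure for the barrier in free energy, a figure for the N4-N3 distance at the transition state, and a transition state that would be central.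

For the energies, barriers are counted from the minimum at the reactant end of the path; unless something else is named they are given in free energy (low modes after Grimme, 1 M), in the gas phase, at ωB97M-V/def2-TZVP//B3LYP-D3(BJ)/def2-SVP. For the closure of `CCOc1ccc(/C(N=[N+]=[N-])=N\C)cc1`, the calculation gives a barrier in free energy (low modes after Grimme, 1 M) above the minimum at the reactant end of the path at ωB97M-V/def2-TZVP//B3LYP-D3(BJ)/def2-SVP in the gas phase that comes to 13.8 kcal/mol. The blind forecast of 18.0 kcal/mol for the barrier in free energy (low modes after Grimme, 1 M) above the minimum at the reactant end of the path at ωB97M-V/def2-TZVP//B3LYP-D3(BJ)/def2-SVP in the gas phase came out 4.2 kcal/mol too high. The step to `CCOc1ccc(-c2nnnn2C)cc1` comes with a reaction energy of -21.2 kcal/mol in free energy (low modes after Grimme, 1 M) between the minima at the two ends of the path at ωB97M-V/def2-TZVP//B3LYP-D3(BJ)/def2-SVP in the gas phase. The path runs in one stage.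

The distance across the closing gap is the next question. The optimised transition state has N4-N3 measuring 2.20 Å at the transition state. The forecast of 2.05 Å for N4-N3 came out 0.15 Å too short, which counts as a hit. The finished ring has N4-N3 measuring 1.35 Å at the product end of the path.

Next comes the bonding at the saddle point, and bond orders are Wiberg bond orders in the IAO basis and charges are IAO charges, at B3LYP-D3(BJ)/def2-SVP. At the azide end of the chain the saddle point shows an N4-N3 bond order of 0.31 at the transition state beside an N1-N3 bond order of 2.20. Around C6 the calculation has an N4-C6 bond order of 1.73 and a C6-N9 bond order of 1.07. The charges on the closing atoms come as -0.33 e on N4 at the reactant end of the path beside -0.26 e on N4 at the transition state. Its partner in the ring closure has -0.14 e on N3 at the reactant end of the path beside -0.09 e on N3 at the transition state.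

How far has the closure come at the saddle point? N4-N3 stands at 23% of its change in bond order. The blind forecast that the transition state would be central does not hold: the transition state is early.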